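The drawn structures define the case: `c1(-c2ccc(C(F)(F)F)cc2)sc(c(n1)C)CN(C)c1ccc(/[CH:8]=[CH:9]/C(=O)O)c(c1)CC.[cH:7]1[cH:2]o[cH:3][cH:6]1>>c1c(C(F)(F)F)ccc(-c2sc(c(C)n2)CN(C)c2ccc(c(c2)CC)[C@H:8]2[C@@H:9]([C@H:2]3[CH:7]=[CH:6][C@@H:3]2O3)C(O)=O)c1`. In the substrate, C8 and C9 are the two alkene carbons; C8 carries the substituted aryl ring and C9 the carboxylic acid group. In the furan, the ring oxygen joins C2 and C3, which are bonded in turn to C7 and C6. Two bonds form between the molecules, C8-C3 and C9-C2. C8-C9, C3-C6 and C7-C2 each drop to a single bond, and C6-C7 rises to a double bond. The product is an oxygen-bridged bicyclic system whose remaining alkene lies between C6 and C7, with the aryl ring on C8 and the acid group on C9.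

The drawing shows a Diels-Alder reaction.

The forecaster had the drawings, the changing bonds, the method and what was asked, but no number. The forecaster reasoned that the furan should be a poor diene because the step would sacrifice the stabilisation of its ring. The forecaster expected the acid group on C9 to activate the alkene, but it thought the para amino group would offset this at C8. It reasoned that this group would push electron density through the ring into the alkene and lower its electrophilicity. Conjugation among the ring, the alkene and the acid would also be partly given up as C8 pyramidalised. The forecaster judged the height of the barrier from these competing effects. It expected the acid alone to favour the more advanced bond at C8. The forecaster reasoned that a less bonded C8 would keep its benzylic delocalisation with the donor ring. It concluded that C9-C2 should be the shorter forming bond and that C8-C3 should be the longer one.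

Both energies and geometries were produced by OrbMol v2, a neural network potential. The potential stands in for ωB97M-V/def2-TZVPD. A small network trained on similar steps at the potential's target DFT level corrected geometries and energies alike. For the energies, the zero is the separated molecules, with gas-phase electronic energy. The computation gives a 23.2 kcal/mol barrier. The blind forecast of 24.0 kcal/mol for the barrier ended up 0.8 kcal/mol too high. For the step as a whole, the calculation arrives at a -5.4 kcal/mol reaction energy, between the separated, relaxed molecules of both sides. One initial conformer stands behind the barrier.

The new bonds show up with a C8-C3 length of 1.56 Å at the product end of the path and C9-C2 measuring 1.57 Å at the product end of the path. GFN2-xTB yielded the Wiberg bond orders and the charges. The two forming bonds come out with C8-C3 with a bond order of 0.40 at the saddle and C9-C2 with a bond order of 0.33. The alkene bond appears as C8-C9 with a bond order of 1.37. Within the furan ring, the calculation returns C3-C6 with a bond order of 1.28, C6-C7 with a bond order of 1.56 and C7-C2 with a bond order of 1.31.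

Turning to distances, the computed structure has C8-C3 of length 2.04 Å in the transition structure. The forecast of 2.24 Å for C8-C3 ended up 0.20 Å too long. C9-C2 at the transition state, 2.15 Å, is longer than C8-C3, 2.04 Å. The blind forecast of 2.10 Å for C9-C2 in the transition state proved 0.05 Å too short. The carbonyl group on the alkene lies away from the diene (exo), and the other approach is not told here.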